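`N[N:3](N)/[N:2]=[CH:1]\[O:6][CH3:8]`

C8-N3 has to be made and C8-O6 has to be broken in `N[N:3](N)/[N:2]=[CH:1]\[O:6][CH3:8]>>N[N+:3](N)(/[N:2]=[CH:1]\[O-:6])[CH3:8]`. A carbon-nitrogen bond forms and a carbon-oxygen bond breaks: this pattern the step shares with the other members of its class, steps that start from one molecule, all from two public data sets, all recomputed alike. In the steps of one class the same bonds change and the same ones share an atom; the members have at most 10 non-hydrogen atoms.

What is the starting molecule? It is the open chain `[CH3:8][O:6]/[CH:1]=[N:2]\[N:3](N)N`, with no ring and no formal charge. C1 carries one hydrogen, a double bond to N2 and a single bond to O6. O6 bears C8, the carbon of a methyl group, and these two atoms make up a methoxy group on C1. N2 has no hydrogen and is joined by a single bond to N3, and N3 carries two amino groups.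

Which atoms exchange a partner? The methyl group is bound to O6 at the start and to N3 at the end. O6 and N3 are linked through C1 and N2, and as drawn they stand on the same side of the double bond between C1 and N2. The methyl group therefore changes places within one molecule.

What is new in the product `[CH3:8][N+:3](N)(N)/[N:2]=[CH:1]\[O-:6]`? The new bond is C8-N3, and two formal charges appear. N3 now bears the methyl group, both amino groups and N2, along with a formal positive charge. O6 now bears C1 alone and a formal negative charge.

Geometries from B3LYP-D3(BJ)/def2-SVP; on them electronic energies in the gas phase, barriers from the minimum at the reactant end of the path.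

49.8 kcal/mol at M06-2X/def2-TZVP, 46.8 kcal/mol at ωB97M-V/def2-TZVP: this step's barrier moves by -3.0 kcal/mol between the two. That move has a median of -2.3 kcal/mol in its class (120 steps computed alike) and runs from -3.1 kcal/mol to -0.2 kcal/mol in eight of ten: this step lies inside that span. Add the class's median to a barrier at M06-2X/def2-TZVP: in eight of ten or more of these steps the sum lay within 2.1 kcal/mol of the barrier at ωB97M-V/def2-TZVP; on a next step of the class allow for as much. With nothing added this step's barriers at M06-2X/def2-TZVP and at ωB97M-V/def2-TZVP lie 3.0 kcal/mol apart; once the median is added the distance is 0.7 kcal/mol (the sum: 47.5 kcal/mol): within the allowance. The 120 steps counted include this step.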